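Start with what you can read off the drawing, before any energy comes in. The 4-chlorophenyl member runs as `Clc1ccc([CH:6]=[N+:8]=[N-:5])cc1.C[C:2]#[C:9]C(F)F>>C[C:2]1=[C:9](C(F)F)[N:5]=[N:8][C@H:6]1c1ccc(Cl)cc1`, and the methyl member runs as `C[CH:6]=[N+:8]=[N-:5].C[C:2]#[C:9]C(F)F>>C[C@H:6]1[N:8]=[N:5][C:9](C(F)F)=[C:2]1C`. Take the alkyne `C[C:2]#[C:9]C(F)F`: C2 carries a methyl group, and C9 carries the difluoromethyl group. In the diazo partner `[N-:5]=[N+:8]=[CH:6]c1ccc(Cl)cc1`, C6 carries the 4-chlorophenyl group; in `C[CH:6]=[N+:8]=[N-:5]`, C6 carries a methyl group. What has been changed, and where does it sit? The group on C6 is the one change, and it stands directly on an atom that gains a bond. C6-C2 forms and N5-C9 forms in the same step. The product `CC1=C(C(F)F)N=N[C@H]1c1ccc(Cl)cc1` holds a ring of five atoms.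

What would you expect from the structures alone? The forecaster reasoned that a methyl group on C6 would push density into the diazo unit and make C6 a better nucleophile toward the alkyne. It expected that group to leave the diazo unit undistorted. The forecaster expected the 4-chlorophenyl group to spread the charge on C6 into the ring, and it reasoned that the chlorine would withdraw density as well. It expected part of that conjugation to be given up on the way to the transition state, at a cost in distortion. The forecaster concluded that the methyl member would have the lower barrier, and it also guessed the size of the gap.

The setting, unless another is named: electronic energy, ωB97M-V/def2-TZVP//B3LYP-D3(BJ)/def2-SVP, the gas phase, with a barrier measured from the complex of the two partners. The blind forecast that the methyl member would have the lower barrier holds: the barrier in electronic energy above the complex of the two partners at ωB97M-V/def2-TZVP//B3LYP-D3(BJ)/def2-SVP in the gas phase for the methyl member, 17.0 kcal/mol, is lower than that for the 4-chlorophenyl member, 21.0 kcal/mol. As for the size of the gap, the blind forecast of 3.0 kcal/mol for the gap by which the methyl member would lie below the other, both barriers taken in electronic energy above the complex of the two partners at ωB97M-V/def2-TZVP//B3LYP-D3(BJ)/def2-SVP in the gas phase, came out 1.0 kcal/mol too small, which counts as a hit. Put the 4-chlorophenyl group on C6 in place of the methyl group, and the barrier in electronic energy above the complex of the two partners at ωB97M-V/def2-TZVP//B3LYP-D3(BJ)/def2-SVP in the gas phase of the 4-chlorophenyl member lies 4.0 kcal/mol above that of the methyl member.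

What do the two transition states look like? Begin with the bond at C6, then take its partner. The optimised structures have lengths of 2.28 Å for C6-C2 and 2.33 Å for N5-C9 at the transition state of the methyl member and lengths of 2.26 Å for C6-C2 and 2.25 Å for N5-C9 at the transition state of the 4-chlorophenyl member. In what follows, by bond order is meant the Wiberg bond order in the IAO basis, at B3LYP-D3(BJ)/def2-SVP. The two members are about the same in the C6-C2 distance and the mean share of their change in bond order that the two forming bonds have made, all at the transition state. Now take N5-C9 on its own. N5-C9 at the transition state of the methyl member, 2.33 Å, is longer than that bond at the transition state of the 4-chlorophenyl member, 2.25 Å. How evenly do the two forming bonds change? The synchronicity at the transition state of the methyl member, 0.84, is smaller than that at the transition state of the 4-chlorophenyl member, 0.90. Where do the two saddle points stand on the path? The transition state is early in both members. And where does each path end? The reaction energy in electronic energy between the minima at the two ends of the path at ωB97M-V/def2-TZVP//B3LYP-D3(BJ)/def2-SVP in the gas phase for the methyl member, -56.8 kcal/mol, is lower than that for the 4-chlorophenyl member, -48.3 kcal/mol.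

Which way does the N5-C9 distance go with the barrier?

In this pair the lower barrier in electronic energy above the complex of the two partners at ωB97M-V/def2-TZVP//B3LYP-D3(BJ)/def2-SVP in the gas phase goes with the longer N5-C9 distance at the transition state.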